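What sits at the reacting atoms on the left? The reactant `C[C@@H:2]([C:3](c1ncco1)=[O:4])[Si:1](C)(C)C` is a ketone. Its carbonyl carbon C3 holds O4 and an oxazole ring, bonded through the ring carbon between the ring nitrogen and the ring oxygen. Next to it, C2 carries a methyl group, one hydrogen and a trimethylsilyl group, whose silicon is Si1. C2 is a stereocentre as drawn.

And on the right? The product `C/[CH:2]=[C:3](\c1ncco1)[O:4][Si:1](C)(C)C` is a silyl enol ether, with the trimethylsilyl group on O4.

As drawn, from left to right, this step is a 1,3-shift of a silyl group from carbon to oxygen.

Which bonds are new and which are gone? Si1-O4 forms, and Si1-C2 breaks. C2-C3 rises to a double bond, and C3-O4 drops to a single bond.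

What does the drawing show at C2 on the product side? Beyond its double bond, C2 bears the methyl group and the hydrogen, and it is a stereocentre no more. The double bond has a defined geometry as drawn: the methyl group stands on the same side as the oxazole ring, opposite O4.

The energies are electronic, in the gas phase; one set of geometries, optimised at B3LYP-D3(BJ)/def2-SVP, serves both levels; by reaction energy is meant the difference between the reactant and the product, each at its lowest located minimum.

From B3LYP-D3(BJ)/def2-SVP to B3LYP-D3(BJ)/def2-TZVP this step's reaction energy goes from -9.9 kcal/mol to -12.0 kcal/mol: the reaction energy shifts by -2.1 kcal/mol.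

Among the 203 steps counted for this class, the shift has its median at -2.5 kcal/mol; -3.3 kcal/mol to -1.8 kcal/mol holds eight of ten; among those counted, this step lies inside that span.

Given a further step of the class, its reaction energy at B3LYP-D3(BJ)/def2-SVP less 2.5 kcal/mol stands for the one at B3LYP-D3(BJ)/def2-TZVP, usually to within 0.8 kcal/mol, as far as that span reaches from the median; the margin is on the shift between the two levels alone, not on how accurate either level is.

On this step: -9.9 kcal/mol less 2.5 kcal/mol gives -12.4 kcal/mol; the value computed at B3LYP-D3(BJ)/def2-TZVP is -12.0 kcal/mol; the difference, 0.4 kcal/mol, is inside the margin.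

How often such an estimate holds was counted on some computed cases of the class; for further cases it may hold less often.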